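`C[C:2](=[O:3])[N:7](C)[SiH2:4]c1c(F)c(F)c(F)c(F)c1F>>C/[C:2]([O:3][SiH2:4]c1c(F)c(F)c(F)c(F)c1F)=[N:7]\C`

`C[C:2](=[O:3])[N:7](C)[SiH2:4]C(F)(F)F>>C/[C:2]([O:3][SiH2:4]C(F)(F)F)=[N:7]\C`

The two reactions drawn here belong to one class: read from left to right, each is a 1,3-shift of a silyl group from nitrogen to oxygen.

Same in both: the core. C2 carries a methyl group, a double bond to O3 and a single bond to N7. N7 carries a methyl group of its own and Si4, and Si4 carries two hydrogens. That core is an amide with a silyl group on its nitrogen, in the pentafluorophenyl member and in the trifluoromethyl member alike. The bond changes are shared as well: Si4-O3 forms and Si4-N7 breaks. N7-C2 rises to a double bond and C2-O3 drops to a single bond.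

The one thing changed is the group on Si4. In the pentafluorophenyl member it is a six-membered carbon ring, bonded straight to Si4 through one ring carbon, with a fluorine on each of the other five ring carbons. In the trifluoromethyl member it is one carbon bearing three fluorines, also bonded straight to Si4. Worth remembering where that puts it: directly on the atom that gains one bond and loses another. The group itself has no bond that forms or breaks.

Each product has C2 bearing its methyl group, a double bond to N7 and a single bond to O3. O3 links C2 to Si4, N7 keeps its methyl group, and Si4 keeps its two hydrogens and the group of its member.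

Which barrier is the lower is said only for gaps over 1.0 kcal/mol; every barrier below is an electronic energy in the gas phase; both levels use one set of geometries, optimised at B3LYP-D3(BJ)/def2-SVP; both members' barriers are counted from the reactant at its lowest located minimum.

The barriers at B3LYP-D3(BJ)/def2-SVP are 12.3 kcal/mol for the pentafluorophenyl member and 9.1 kcal/mol for the trifluoromethyl member: the trifluoromethyl member has the lower barrier, by 3.2 kcal/mol.

At B3LYP-D3(BJ)/def2-TZVP the calculation gives 11.3 kcal/mol for the pentafluorophenyl member and 7.9 kcal/mol for the trifluoromethyl member; the trifluoromethyl member's is the lower by 3.4 kcal/mol.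

From B3LYP-D3(BJ)/def2-SVP to B3LYP-D3(BJ)/def2-TZVP the pentafluorophenyl member's barrier moves by -1.0 kcal/mol and the trifluoromethyl member's by -1.2 kcal/mol; the gap between the two, counted as the trifluoromethyl member's barrier less the pentafluorophenyl member's, changes from -3.2 kcal/mol to -3.4 kcal/mol, by 0.2 kcal/mol.

Among 244 counted pairs that 171 reactions of the class form, the sizes of the moves have these medians: 0.5 kcal/mol for a barrier, 0.2 kcal/mol for a gap; for eight of ten gaps the move is 0.4 kcal/mol or less; where the gap is called at B3LYP-D3(BJ)/def2-SVP, in 162 pairs, the order holds at B3LYP-D3(BJ)/def2-TZVP in 150, turns in none and is too close to call in 12; the count takes in this pair too.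

Where a further pair of the class comes in, take the gap at B3LYP-D3(BJ)/def2-SVP as the estimate of the gap at B3LYP-D3(BJ)/def2-TZVP, usually to within 0.4 kcal/mol; a single barrier is another matter: its median move, 0.5 kcal/mol, is at least twice the gap's, 0.2 kcal/mol; these numbers are on the change of level alone, not on how true either level is.

Worked on this pair: a move of 0.2 kcal/mol, within the allowance of 0.4 kcal/mol; the pair's order holds: the trifluoromethyl member has the lower barrier at B3LYP-D3(BJ)/def2-SVP and at B3LYP-D3(BJ)/def2-TZVP.

How often such an estimate holds was counted on some computed cases of the class; for further cases it may hold less often.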